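What could the forecaster see, and what was hidden? It had the two drawn molecules, the product, the list of bonds that change, and the level and medium of the calculation. It had no energy, no length and no bond order.

What do the structures show? In the words used from here on, partner A is `[H][H]`, which bears Ha and Hb, and partner B is `C[CH:8]1CC(N)(N)[C:7]1=O`, which bears C7 and C8. Partner B is a four-membered ring. C7 is its carbonyl carbon, and C8, next to it in the ring, carries a methyl group. The ring carbon on the other side of C7 bears two amino groups. In the product `C[CH2:8]CC(N)(N)[CH:7]=O` the ring is open. C8-C7 breaks and Hb-Ha breaks, while C7-Hb forms and C8-Ha forms. C7 ends as an aldehyde carbon and C8 as a methylene group of a propyl chain. The reacting atoms form a ring of four atoms at the saddle point.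

How did the forecaster reason toward a barrier? The forecaster pictured dihydrogen lying across the ring bond, with no catalyst and no polar intermediate to help. It reasoned that the four electrons of the two breaking bonds could not rearrange smoothly, so the barrier should be very high. It thought that opening the small ring would give some energy back. It also thought that the carbonyl group would let Hb arrive at C7 as the hydridic end, while Ha would reach C8 as the protic end. To the forecaster, the amino groups and the methyl group were spectators.

What did it expect of the geometry? The forecaster expected a markedly stretched dihydrogen bond and a new bond at C8 that would still be long. It judged that heavy-atom reorganisation with only partial formation of the new bonds should put the saddle point about midway along the path.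

How long are the two bonds of dihydrogen's Ha at the saddle point? For the bond that forms at C8, the optimised structure has a C8-Ha distance of 1.58 Å at the transition state, against a C8-Ha distance of 1.10 Å at the product end of the path. The blind forecast of 1.45 Å for C8-Ha at the transition state came out 0.13 Å too short, which counts as a hit.

The bond inside partner A starts from an Hb-Ha distance of 0.77 Å at the reactant end of the path and reaches an Hb-Ha distance of 1.00 Å at the transition state. On this stretch, the forecast of 1.05 Å for Hb-Ha came out 0.05 Å too long, which counts as a hit.

Where do the other two bonds stand? The saddle point shows a C7-Hb distance of 1.46 Å and a C8-C7 distance of 1.92 Å. It carries a single imaginary frequency of 1567i cm-1, and the path runs in one stage.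

How far has the bonding changed there? A word on the measures: the charges are IAO charges and the bond orders are of Wiberg's kind, in the IAO basis, at B3LYP-D3(BJ)/def2-SVP. Bond by bond, C8-Ha has covered 18% of the way to its product bond order at the transition state, and C7-Hb has covered 42% of the way to its product bond order. For the two bonds that break, Hb-Ha has covered 68% of the way to its product bond order, and C8-C7 has covered 49% of the way to its product bond order. Over the set, the four forming and breaking bonds have made 44% of their change in bond order on average. As to the place of the saddle point on the path, the blind forecast that the transition state would be central holds: the saddle point is central.

How high is the climb? By convention, energies are given in electronic energy at ωB97M-V/def2-TZVP//B3LYP-D3(BJ)/def2-SVP in the gas phase, unless something else is named, and a barrier is counted from the separated molecules. The calculation finds a barrier of 65.2 kcal/mol in electronic energy above the separated molecules at ωB97M-V/def2-TZVP//B3LYP-D3(BJ)/def2-SVP in the gas phase. Set against this number, the blind forecast of 88.0 kcal/mol for the barrier in electronic energy above the separated molecules at ωB97M-V/def2-TZVP//B3LYP-D3(BJ)/def2-SVP in the gas phase came out 22.8 kcal/mol too high.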